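Student: When the four-membered ring of `O=c1c(O)c(O)c1=O` opens, what happens to the ring bond on the way, and how high is the climb?

Tutor: Let us begin with what the drawing tells us. With labels the reaction is `O=[c:9]1[c:7](O)[c:5](O)[c:3]1=O>>O=[C:9]=[C:7](O)[C:5](O)=[C:3]=O`. The ring has four carbon atoms: C9, C7, C5 and C3. C9 and C3 each carry a carbonyl oxygen and are joined to one another. C7 and C5 each carry a hydroxyl group and are also joined to one another. In the product `O=[C:9]=[C:7](O)[C:5](O)=[C:3]=O` the ring is gone, and the chain runs from C9 through C7 and C5 to C3.

Now read the bonds. C9-C3 breaks, and that is the only bond that is lost. The four reacting atoms are the ring atoms themselves, so the transition state involves a ring of four atoms. In the product each carbonyl carbon is doubly bonded both to its oxygen and to the neighbouring carbon that carries the hydroxyl group, while C7 and C5 are linked by a bond drawn single.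

That leaves several questions. How long is C9-C3 where the stretch of bond change opens, and what is the energy there? Where on that stretch does the transition state lie? How high is the barrier? And what remains of C9-C3 at the end of the stretch?

Two conventions come before any value. On the bonds, bond orders are Wiberg bond orders in the IAO basis. On the energies, what follows is electronic energy at B3LYP-D3(BJ)/def2-SVP in the gas phase wherever nothing else is named, with each barrier counted from the minimum at the reactant end of the path.

Look at the bond between the two carbonyl carbons at the opening of the stretch: the calculation finds that at 1% of the stretch of the path in which the bonds change the electronic energy at B3LYP-D3(BJ)/def2-SVP in the gas phase is 11.3 kcal/mol above the minimum at the reactant end of the path, with C9-C3 at 1.61 Å (bond order 0.82).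

Next, how is the change laid out along the way? According to the calculation, the path has a single stage. For the breaking bond itself, C9-C3 reaches half of its change at 51% of the stretch of the path in which the bonds change.

Then the question of the top. The calculation finds that the transition state comes at 70% of that stretch, and judged by how far the bond changes have come, the transition state is late.

How high is that top? The calculation gives a barrier of 32.6 kcal/mol in electronic energy above the minimum at the reactant end of the path at B3LYP-D3(BJ)/def2-SVP in the gas phase. On the same geometries, the second level gives a barrier of 36.8 kcal/mol in electronic energy above the minimum at the reactant end of the path at ωB97M-V/def2-TZVP//B3LYP-D3(BJ)/def2-SVP in the gas phase.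

Finally, go past the top to the product end of the stretch and look once again at the separation between the two carbonyl carbons, which now sit at the two ends of an open chain: the calculation finds that at 97% of the stretch of the path in which the bonds change the electronic energy at B3LYP-D3(BJ)/def2-SVP in the gas phase is 29.6 kcal/mol above the minimum at the reactant end of the path, with C9-C3 at 2.53 Å (bond order 0.09).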